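Start with what the drawing tells you. The reactant is `[H]/N=C(\C(C)=N\[H])C(C)N`, and with labels on the reacting atoms it is `[H]/N=[C:2](\[C:3](C)=[N:9]\[H])[CH:4](N)[CH3:8]`. C2 and C3 are neighbours, and each carries an imine nitrogen. The one on C3 is N9. C3 also bears a methyl group. On the other side of C2 sits C4, which holds an amino group and the methyl carbon C8. H8 is one of the hydrogens on C8.

Which bonds must change? C8-H8 breaks. C4-C2 breaks. N9-H8 forms. In the drawn products C4-C8 rises to a double bond and C2-C3 rises to a double bond, while C3-N9 drops to a single bond. The molecule comes apart into `[CH2:8]=[CH:4]N` and `C[C:3]([NH2:9])=[C:2]=N`. Count the reacting atoms round: C8, C4, C2, C3, N9 and H8, a ring of six atoms at the transition state.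

What would you say with the structures alone in front of you? A forecaster who saw no number tried just that. The forecaster reasoned that the amino group on C4 should steady whatever character develops on C4 as its link to C2 lengthens. It expected the carbon-carbon cleavage to be the easier motion, so that C4-C2 would change before C8-H8. The forecaster argued that giving up two sigma bonds in a single event should cost a great deal of energy, and that the cumulene fragment would offer no special stability in return. It thought that the amino group and the imine nitrogen as receiver of the hydrogen should bring the cost down somewhat. The forecaster pictured a transition state in the middle of the path, and it expected a single stage with no stop on the way.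

Now walk the path with me. Two conventions come along: energies are given in electronic energy at B3LYP-D3(BJ)/def2-SVP in the gas phase, unless something else is named, and a barrier is counted from the minimum at the reactant end of the path, and bond orders are Wiberg bond orders in the IAO basis and charges are IAO charges.

Where do the three bonds stand near the reactant end? Look at the hydrogen between C8 and N9 and at the carbon-carbon link: at 5% of the stretch of the path in which the bonds change the electronic energy at B3LYP-D3(BJ)/def2-SVP in the gas phase is 19.8 kcal/mol above the minimum at the reactant end of the path, with N9-H8 at 1.93 Å (bond order 0.05), C8-H8 at 1.10 Å (0.91), C4-C2 at 1.67 Å (0.88).

How high is the top? The saddle point gives a barrier of 59.5 kcal/mol in electronic energy above the minimum at the reactant end of the path at B3LYP-D3(BJ)/def2-SVP in the gas phase. Energies on the same geometries yield a barrier of 67.4 kcal/mol in electronic energy above the minimum at the reactant end of the path at ωB97M-V/def2-TZVP//B3LYP-D3(BJ)/def2-SVP in the gas phase. As for the height, the blind forecast of 41.0 kcal/mol for the barrier in electronic energy above the minimum at the reactant end of the path at B3LYP-D3(BJ)/def2-SVP in the gas phase was 18.5 kcal/mol too low.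

Where on the path does that top lie? The transition state lies at 62% of the stretch of the path in which the bonds change. On its position: the blind forecast that the transition state would be central holds: judged by how far the bond changes have come, the transition state is central.

Now look at the hydrogen at that point, held between its old partner and its new one: at the transition state, C8-H8 and N9-H8 are about equally far along.

What of the sequence of the two cleavages? The blind forecast that C4-C2 would change before C8-H8 along the path stays open: the calculation does not settle it.

Move on past the top and check the same three distances again, with an eye on where H8 now sits: at 75% of the stretch of the path in which the bonds change the electronic energy at B3LYP-D3(BJ)/def2-SVP in the gas phase is 53.5 kcal/mol above the minimum at the reactant end of the path, with N9-H8 at 1.07 Å (bond order 0.74), C8-H8 at 1.68 Å (0.16), C4-C2 at 2.30 Å (0.16).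

One question is left, the shape of the whole profile from one end to the other. The blind forecast that the path would run in one stage holds: the path runs in one stage.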